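I start with what the forecaster had in hand. It saw the two drawn structures, the list of bonds that change, and the question. It saw no energy, no length, no bond order. I keep that line sharp while I go.

The reaction is `CC(=O)[CH:3]=[N+:2]=[N-:7].NC(=O)[CH:5]=[CH2:4]>>CC(=O)[C@@H:3]1[N:2]=[N:7][CH2:4][C@H:5]1C(N)=O`. To name the players, partner A is `CC(=O)[CH:3]=[N+:2]=[N-:7]`, which bears N2, C3 and N7, and partner B is `[CH2:4]=[CH:5]C(N)=O`, which bears C4 and C5. On the drawing, C3 carries an acetyl group and sits next to N2, with N7 at the end of the chain. C5 carries the amide group, and C4 is the methylene end. The bond C3-C5 forms. The bond N7-C4 forms. That closes a ring of five atoms in the product. The double bond C5-C4 drops to a single bond, and so does the double bond N2-C3. Good. That is all the drawing tells me.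

Now the forecast. The forecaster reasoned that the pairing of ends runs against the polarity of the two molecules. It thought that the acetyl group should make the carbon end of the three-atom unit a poorer nucleophile. It also thought that conjugation with the carbonyl group would steady that molecule. The forecaster concluded that the climb from the complex should be raised by all of this. On geometry, the forecaster expected the carbon-carbon contact to be the tighter one. It reasoned that the nitrogen end would be the poorer nucleophile, so that its contact should stay wider. The forecaster judged that both partial bonds would still be long at the saddle point. It inferred that the saddle point should come early.

I go to the calculation, geometry before energy. How is the path built? I note that the path has a single stage, and along the path N7-C4 and C3-C5 change together.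

The carbon-carbon contact is my next stop. The optimised saddle point has C3-C5 at 2.24 Å at the transition state. The forecast of 2.25 Å for C3-C5 came out 0.01 Å too long, which counts as a hit. For scale, the finished ring shows C3-C5 at 1.54 Å at the product end of the path.

Then the nitrogen end. Back at the saddle point I find N7-C4 at 2.12 Å at the transition state. On this second distance: the forecast of 2.45 Å for N7-C4 came out 0.33 Å too long. The guess that the carbon-carbon contact would be the tighter one does not hold, as N7-C4 is shorter. The closed ring has N7-C4 at 1.48 Å at the product end of the path.

How far have the bonds come? I need a convention here: by bond order is meant the Wiberg bond order in the IAO basis, by charge the IAO charge, at B3LYP-D3(BJ)/def2-SVP. With that fixed, C3-C5 has made 34% of its change in bond order at the transition state, and N7-C4 has made 39% of its change in bond order. I also note that on average the two forming bonds stand at 37% of their change in bond order. As to where the saddle point lies on the path, the blind forecast that the transition state would be early holds: the saddle point is early.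

Does charge move between the two molecules? In the calculation, partner A has given up 0.04 e of charge at the transition state.

Now energy. I fix the convention before any value: unless something else is named, an energy here is a free energy (harmonic, 1 atm) at M06-2X/def2-TZVP on geometries from B3LYP-D3(BJ)/def2-SVP in the gas phase, and a barrier is counted from the complex of the two partners. What does bending the two molecules cost? Here the electronic distortion energy of partner A at B3LYP-D3(BJ)/def2-SVP in the gas phase, 25.5 kcal/mol, is larger than that of partner B, 7.4 kcal/mol. Against that cost stands an electronic interaction energy of -23.6 kcal/mol between the two distorted partners at the transition state at B3LYP-D3(BJ)/def2-SVP in the gas phase. The ring closure itself comes with a reaction energy in free energy (harmonic, 1 atm) between the minima at the two ends of the path at M06-2X/def2-TZVP//B3LYP-D3(BJ)/def2-SVP in the gas phase that comes to -17.4 kcal/mol. The last quantity is the climb, and the computed path shows a 27.3 kcal/mol barrier in free energy (harmonic, 1 atm) above the complex of the two partners at M06-2X/def2-TZVP//B3LYP-D3(BJ)/def2-SVP in the gas phase. The blind forecast of 22.0 kcal/mol for the barrier in free energy (harmonic, 1 atm) above the complex of the two partners at M06-2X/def2-TZVP//B3LYP-D3(BJ)/def2-SVP in the gas phase came out 5.3 kcal/mol too low.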